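`C[C:6](=[O:4])[C@H:9](C(F)(F)F)[SiH:8](C)C`

Two bonds concern you here, Si8-O4 and Si8-C9, one to be made and one to be broken, and you find both in the reaction as drawn: `C[C:6](=[O:4])[C@H:9](C(F)(F)F)[SiH:8](C)C>>C/[C:6]([O:4][SiH:8](C)C)=[CH:9]\C(F)(F)F`. As drawn, from left to right, this step is a 1,3-shift of a silyl group from carbon to oxygen.

What is the molecule on the left? It is `C[C:6](=[O:4])[C@@H:9]([SiH:8](C)C)C(F)(F)F`, a ketone: the carbonyl carbon C6 holds a double bond to O4 and a methyl group, and its third neighbour is C9. What sits on C9? You count four neighbours: C6, a hydrogen, a trifluoromethyl group and the silicon Si8. All four differ, and C9 is drawn as a stereocentre. And Si8? It carries two methyl groups and one hydrogen, and its remaining bond goes to C9.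

Now look to the right, at `C/[C:6](=[CH:9]\C(F)(F)F)[O:4][SiH:8](C)C`, a silyl enol ether. Here O4 stands between C6 and Si8. C6 still holds its methyl group, C9 still holds its hydrogen and its trifluoromethyl group, and Si8 still carries its two methyl groups and its hydrogen.

Which bonds change, then? Si8-O4 forms: this new bond links the silicon to the oxygen of the carbonyl group. Si8-C9 breaks. Two further bonds change their order in the same step. C9-C6, a single bond on the left, rises to a double bond. C6-O4, a double bond on the left, drops to a single bond. The carbon skeleton stays whole, since no bond between two carbons forms or breaks.

What do the atoms look like when you count their neighbours? C9 goes from four neighbours to three, and its stereocentre is gone on the right. O4 goes from one neighbour to two. C6 has three neighbours on both sides, and Si8 has four on both sides, with one of them exchanged.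

And what stands on the reacting atoms? The four atoms in question are Si8, O4, C6 and C9. The methyl group sits on C6, the trifluoromethyl group and a hydrogen sit on C9, and the two methyl groups and a hydrogen sit on Si8.

Energies are electronic, at B3LYP-D3(BJ)/def2-SVP in the gas phase, counted from the minimum at the reactant end of the path; how far a bond has come means the share made of its change in Wiberg bond order between the path's two ends. The barrier comes to 28.8 kcal/mol, the reaction energy to -7.8 kcal/mol. The saddle point in numbers: Si8-O4 1.99 Å (bond order 0.42) and Si8-C9 2.28 Å (bond order 0.37). 54%: so far, on the mean, the two forming and breaking bonds have come at the saddle point; over 136 steps of the class, computed alike, the median is 54%, and the middle eight tenths run from 52% to 55%: this step lies at that median. These steps split at their median reaction energy, -7.9 kcal/mol: the more downhill half has its saddle points at a median of 53%, the other half at 54%: within a point of each other: in this class the two halves do not part; this step is of the less downhill half. Its class beside two others computed alike, in the order of their median reaction energies; each gives that median and the median of how far the bonds have come at the saddle points: 126 steps of the kind a 1,3-dipolar cycloaddition of an azomethine ylide to an alkyne: -67.5 kcal/mol, 21%; 176 steps of the kind a 6 pi electrocyclic ring closure: -22.7 kcal/mol, 40%; this step's own class, 136 steps: -7.9 kcal/mol, 54%. Within 2 points of the median of this step's class: there lie eight of ten or more of its steps, and so much a next step of the class has to allow for.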